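The cyclobutyl member is drawn as `C1CC([NH2+:6][BH3-:1])C1.C/[CH:4]=[N:2]/C>>C1CC([NH:6][BH2:1])C1.C[CH2:4][NH:2]C`, and the phenyl member as `c1ccc([NH2+:6][BH3-:1])cc1.C/[CH:4]=[N:2]/C>>c1ccc([NH:6][BH2:1])cc1.C[CH2:4][NH:2]C`. As drawn, from left to right, either reaction is a transfer of two hydrogens from an amine borane to an imine.

What stays the same in both reactions is the imine and the set of reacting atoms. The imine has a double bond between C4 and N2, with one methyl group on C4 and one on N2. The other reactant is an amine borane in which nitrogen N6 is bonded to boron B1, drawn with a formal positive charge on N6 and a formal negative charge on B1. H1 stands on B1 and H6 on N6. The bond H6-N2 forms, and the bond H1-C4 forms. The bond H6-N6 breaks, and the bond B1-H1 breaks. C4-N2 drops to a single bond.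

The one group that differs stands on N6: a saturated ring of four carbons in the cyclobutyl member, a benzene ring of six carbons in the phenyl member, each joined through one ring carbon. N6 is an atom that loses a bond, the one to H6. Each reaction gives a neutral molecule in which N6 retains its ring group and one hydrogen, and B1 retains two hydrogens. The second product, common to both members, is a secondary amine: N2 carries the former H6, a methyl group and an ethyl group that contains C4 and H1.

Which barrier is the lower is said only for gaps over 1.0 kcal/mol; all barriers here are electronic energies in the gas phase; no structure is optimised anew for either level: the geometries are those of B3LYP-D3(BJ)/def2-SVP; both members' barriers are counted from the separated molecules. The cyclobutyl member's barrier stands at 6.3 kcal/mol and the phenyl member's at 2.6 kcal/mol at B3LYP-D3(BJ)/def2-SVP: the two lie 3.7 kcal/mol apart, and the phenyl member has the lower barrier. At ωB97M-V/def2-TZVP one finds a barrier of 14.3 kcal/mol for the cyclobutyl member and of 10.2 kcal/mol for the phenyl member; the gap is 4.1 kcal/mol, and the lower barrier is the phenyl member's. The barriers move by +8.0 kcal/mol for the cyclobutyl member and by +7.6 kcal/mol for the phenyl member between B3LYP-D3(BJ)/def2-SVP and ωB97M-V/def2-TZVP; taken as the phenyl member's barrier less the cyclobutyl member's, the gap is -3.7 kcal/mol at B3LYP-D3(BJ)/def2-SVP and -4.1 kcal/mol at ωB97M-V/def2-TZVP, a move of 0.4 kcal/mol. With 77 pairs of 79 reactions of this class counted, by size, the median move is 7.5 kcal/mol for a barrier and 0.5 kcal/mol for a gap, and eight gaps of ten move by 1.2 kcal/mol or less; where the gap is called at B3LYP-D3(BJ)/def2-SVP, in 45 pairs, the order holds at ωB97M-V/def2-TZVP in 35, turns in none and is too close to call in 10; the count holds this pair too. Where a further pair of the class comes in, the gap at ωB97M-V/def2-TZVP is estimated as the gap at B3LYP-D3(BJ)/def2-SVP, plus or minus 1.2 kcal/mol in eight cases of ten; a barrier by itself moves by 7.5 kcal/mol in the median, at least twice as far as a gap (0.5 kcal/mol); these numbers leave aside how near either level comes to the truth. Here the gap moves by 0.4 kcal/mol and so lies within the 1.2 kcal/mol that eight of ten keep; the order of the two holds, with the phenyl member the lower at B3LYP-D3(BJ)/def2-SVP as at ωB97M-V/def2-TZVP.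

How often such an estimate holds was counted on some computed cases of the class; for further cases it may hold less often.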